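The bonds to be made and broken can be read from `CC[C:6]#[N+:9][CH2-:5].CC(=O)[C:7]#[CH:3]>>CC[C:6]1=[N:9][CH2:5][CH:3]=[C:7]1C(C)=O`: C6-C7 forms, C5-C3 forms, and no bond breaks. C7-C3 drops to a double bond.

The step drawn here, read from left to right, is a 1,3-dipolar cycloaddition of a nitrile ylide to an alkyne.

The reacting part of the nitrile ylide `CC[C:6]#[N+:9][CH2-:5]` is a chain of three atoms: C6, N9 and C5. C6 stands at one end of that chain; it carries the ethyl group and is drawn with a triple bond to N9. N9 stands in the middle, bears the formal positive charge and has no substituent of its own. C5 stands at the other end; it is a methylene end with the formal negative charge, joined to N9 by a single bond, and it carries nothing apart from its two hydrogens. The two ends of the chain are the atoms that take up new bonds, and N9 gains no new partner.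

The alkyne `CC(=O)[C:7]#[CH:3]` offers C7 and C3, the two carbons of its triple bond. C7 carries the acetyl group, so the carbonyl carbon of that group is bonded directly to a reacting atom. C3 carries one hydrogen and nothing else. The carbon-oxygen double bond of the acetyl group is drawn the same on both sides of the arrow, and so is the ethyl group.

The drawn pairing joins the carbon with the ethyl group to the carbon with the acetyl group, in C6-C7, and the methylene end to the carbon with the hydrogen, in C5-C3.

The product `CC[C:6]1=[N:9][CH2:5][CH:3]=[C:7]1C(C)=O` is a five-membered ring of four carbons and one nitrogen, and it carries no formal charges. Going round the ring, the sequence runs N9, C5, C3, C7, C6 and back to N9. C5 is now a ring methylene between N9 and C3. C3 keeps its hydrogen and is double-bonded to C7. C7 keeps the acetyl group and is singly bonded to C6. C6 keeps the ethyl group and is double-bonded to N9. The acetyl group and the ethyl group thus stand on neighbouring ring atoms.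

At B3LYP-D3(BJ)/def2-SVP in the gas phase: electronic energies, counted from the complex of the two partners; a bond's progress is the share made of its change in Wiberg bond order between the path's two ends. 4.3 kcal/mol is the barrier, -91.1 kcal/mol the reaction energy. The saddle point in numbers: C6-C7 2.59 Å (bond order 0.11) and C5-C3 2.42 Å (bond order 0.23). There the two forming bonds have come 16% of their way on the mean; in its class, 46 steps computed alike, the median is 16% and eight of ten lie between 14% and 20%: this step lies inside that span. Of these steps the half with a reaction energy of -91.5 kcal/mol or under has its saddle points at a median of 16%, the other half at 17%: in this class the two halves do not part clearly; this step is of the less downhill half. Over 87 classes computed alike the classes' saddle points lie at a median of 27% in the most downhill third of the classes, by their median reaction energies (-107.9 kcal/mol to -31.5 kcal/mol), of 39% in the middle third and of 51% in the third at the uphill end (-9.5 kcal/mol to +39.7 kcal/mol); this step's class, at -91.5 kcal/mol, stands in the first third; for related steps textbooks know this direction, the more downhill the earlier the saddle point, as the Hammond postulate.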